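Let us put the reaction on the board: `c1n(/N=C/c2cc(c(O)cc2)OC)c(c2cn[nH]c2[n:9]1)=O.[CH2:4](C=C)[Br:5]>>n1(c(=O)c2c([nH]nc2)[n+:9]([CH2:4]C=C)c1)/N=C/c1ccc(c(c1)OC)O.[Br-:5]`.

The forecaster's first thought is that the ring nitrogen N9 should use its in-plane lone pair on the allylic carbon C4, coming in from the back, while bromide should leave. The drawing shows a substitution of halide by a pyridine-type ring nitrogen. On the left of the board we have two neutral molecules, the substrate and the allyl bromide. On the right we have a cation and a bromide anion, and in that cation N9 carries the allyl group and a formal positive charge.

The forecaster reasoned that the developing charges would be paid for only by their mutual attraction and by delocalisation within the cation. The forecaster concluded that the step should be clearly uphill. It judged N9 to be a rather poor nucleophile. The forecaster reasoned that the ring carbonyl and the other ring nitrogen would reduce its basicity, though the fused pyrazole should give some electron donation. The large conjugated substrate should spread the positive charge well, and that should help somewhat. The neighbouring double bond of the allyl group should overlap with the carbon under substitution, and that should also lower the barrier a little. The forecaster reasoned that bringing two molecules together would cost free energy on top of the electronic barrier.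

For the geometry, the transition state should be late, with substantial charge on bromide. The forecaster expected the bond from C4 to bromine to be strongly stretched, as ionisation should be far along. It expected the forming bond from N9 to C4 to be well developed, though longer than in the product.

Now we turn to the calculation. The neural network potential OrbMol v2 supplied the structures and energies. The scale is gas-phase free energy (298 K, 1 atm, low modes after Grimme), from the isolated molecules, if nothing else is said.

How high is the climb? The calculation yields a barrier that comes to 45.0 kcal/mol. The blind forecast of 34.0 kcal/mol for the barrier ended up 11.0 kcal/mol too low. The path was traced from a single starting conformer.

Now we look at the transition state itself. Bond orders (Wiberg) and charges stem from GFN2-xTB. The saddle point shows an N9-C4 bond order of 0.38 in the transition state beside a C4-Br5 bond order of 0.42. The substrate has given up charge at the transition state, and the allyl bromide has taken up charge at the transition state.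

C4-Br5 breaks in this step. We write its two lengths on the board. The optimised structures give C4-Br5 of length 1.96 Å at the path's reactant end and C4-Br5 measuring 2.60 Å at the transition state. The guess of 2.50 Å for C4-Br5 lay 0.10 Å too short.

N9-C4 forms in the same step. Here the calculation yields N9-C4 of length 1.49 Å at the product end and N9-C4 measuring 1.89 Å in the transition state. The forecast of 2.02 Å for N9-C4 turned out 0.13 Å too long. The potential was fitted to ωB97M-V with def2-TZVPD.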